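Bonds to make and break, read off the labels of this reaction: `[CH2:4]=[S+:8][O-:7].C[C:5](C)=[CH:3]C(F)(F)F>>C[C:5]1(C)[O:7][S:8][CH2:4][C@@H:3]1C(F)(F)F`. As drawn, from left to right, this step is a 1,3-dipolar cycloaddition of a sulfine (a thiocarbonyl oxide) to an alkene. Two bonds form, C4-C3 and O7-C5. Nothing breaks outright; the remaining changes are in bond order. C4-S8 drops to a single bond, and C3-C5 drops to a single bond. S8-O7 is drawn as a single bond on both sides, so the drawing alone gives no change there.

Now the partners. In the sulfine, C4 is a methylene end, carrying two hydrogens and double-bonded to S8. S8 carries the formal positive charge, and O7, bonded to S8 alone, carries the formal negative charge. The three-atom unit is therefore C4, S8 and O7, with C4 and O7 as its two ends. In the alkene, C3-C5 is the double bond. C5 carries two methyl groups; C3 carries one hydrogen and a trifluoromethyl group.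

Note the orientation as drawn: the methylene end of the sulfine meets the carbon with the trifluoromethyl group, and the oxygen end meets the carbon with the two methyl groups. The transition state is endo, and its reacting atoms form a ring of five atoms.

New in the product is a saturated five-membered ring holding sulfur and oxygen as neighbours, and the formal charges are gone. C5 now bears O7 as well as its two methyl groups. C3 now bears C4 as well as its hydrogen and the trifluoromethyl group, and it is drawn as the stereocentre of the molecule. S8 is neutral, bonded to O7 and C4.

Geometries from B3LYP-D3(BJ)/def2-SVP; on them electronic energies in the gas phase, barriers from the separated molecules. From M06-2X/def2-TZVP to ωB97M-V/def2-TZVP this step's barrier goes from 16.8 kcal/mol to 17.0 kcal/mol: by +0.2 kcal/mol. In its class, 435 steps computed alike, the same change comes to +0.3 kcal/mol in the median and to between -0.3 kcal/mol and +0.8 kcal/mol in eight of ten: this step lies inside that span. A small median move, +0.3 kcal/mol: what counts on a next step of this class computed alike is the allowance, 0.6 kcal/mol around the barrier at M06-2X/def2-TZVP with the median added: it held in eight of ten or more of these steps. For this step too the sum came within the allowance: 17.1 kcal/mol, 0.1 kcal/mol from its barrier at ωB97M-V/def2-TZVP; without the median added the miss is 0.2 kcal/mol; this step is itself among the 435 steps counted.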